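`C[C:4]1(C)[O:3][CH:5]=[C:6]1F`

Question: in one ring opening with ten members, which quantity changes along with the barrier?

The one position that varies is C6, and the groups tried there are fluoro, ethyl, cyano, 4-methoxyphenyl, chloro, methoxy, acetoxy, formyl, 4-nitrophenyl and phenyl. Each reactant is a four-membered ring with one oxygen, one double bond and two methyl groups on its saturated carbon. The fluoro member shows the change as drawn: `C[C:4]1(C)[O:3][CH:5]=[C:6]1F>>C[C:4](C)=[C:6](F)[CH:5]=[O:3]`. O3-C4 breaks. O3-C5 rises to a double bond, C6-C4 rises to a double bond, and C5-C6 drops to a single bond. The ring has become an open chain with an aldehyde end, and the drawn change is the same in each member.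

C6 is neither end of O3-C4, yet it is bonded to C4 and to C5. In each product the varied group stays on C6, now between the new double bond and the aldehyde carbon.

The groups fall into families by the atom that they put on C6. Fluoro and chloro put a halogen there. Methoxy, as in `CO[C:6]1=[CH:5][O:3][C:4]1(C)C`, and acetoxy join through oxygen, and in acetoxy a carbonyl stands beyond that oxygen. Ethyl, cyano and formyl join through carbon; in `C[C:4]1(C)[O:3][CH:5]=[C:6]1C=O` the carbonyl carbon itself is bonded to C6, and its product `CC(C)=C(C=O)C=O` carries two aldehyde groups. Phenyl, as in `CC1(C)OC=C1c1ccccc1`, 4-methoxyphenyl and 4-nitrophenyl join through a benzene ring, and two of these carry a further group at the far ring position.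

How high is the climb from the ring to the saddle point? What follows is electronic energy at ωB97M-V/def2-TZVP on geometries from B3LYP-D3(BJ)/def2-SVP in the gas phase wherever nothing else is named, with each barrier counted from the reactant at its lowest located minimum. The lowest barrier in electronic energy above the reactant at its lowest located minimum at ωB97M-V/def2-TZVP//B3LYP-D3(BJ)/def2-SVP in the gas phase in the series is 22.6 kcal/mol, for the formyl member. The highest barrier in electronic energy above the reactant at its lowest located minimum at ωB97M-V/def2-TZVP//B3LYP-D3(BJ)/def2-SVP in the gas phase in the series is 31.7 kcal/mol, for the methoxy member. Between them lies a range of 9.1 kcal/mol between the lowest and the highest value of the barrier in electronic energy above the reactant at its lowest located minimum at ωB97M-V/def2-TZVP//B3LYP-D3(BJ)/def2-SVP in the gas phase in the series. The formyl group has one neighbour with a multiple bond at the atom on C6, and the calculation gives that neighbour a barrier of 25.3 kcal/mol in electronic energy above the reactant at its lowest located minimum at ωB97M-V/def2-TZVP//B3LYP-D3(BJ)/def2-SVP in the gas phase for the cyano member. The acetoxy group shares its linking oxygen with the methoxy group, and here the computed value is a barrier of 27.1 kcal/mol in electronic energy above the reactant at its lowest located minimum at ωB97M-V/def2-TZVP//B3LYP-D3(BJ)/def2-SVP in the gas phase for the acetoxy member. Among the members with a benzene ring, the barrier in electronic energy above the reactant at its lowest located minimum at ωB97M-V/def2-TZVP//B3LYP-D3(BJ)/def2-SVP in the gas phase for the 4-nitrophenyl member, 27.6 kcal/mol, and that for the phenyl member, 28.2 kcal/mol, are about the same. The third ring-bearing member meets a halogen member in the next pair, where the barrier in electronic energy above the reactant at its lowest located minimum at ωB97M-V/def2-TZVP//B3LYP-D3(BJ)/def2-SVP in the gas phase for the 4-methoxyphenyl member, 28.6 kcal/mol, and that for the chloro member, 28.5 kcal/mol, are about the same. Two further families meet in the last pair, where the barrier in electronic energy above the reactant at its lowest located minimum at ωB97M-V/def2-TZVP//B3LYP-D3(BJ)/def2-SVP in the gas phase for the fluoro member, 29.6 kcal/mol, and that for the ethyl member, 29.6 kcal/mol, are about the same.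

The reaction energy is the first quantity to set beside these barriers. In rising order of the reaction energy in electronic energy between the separate, relaxed molecules of the two sides at ωB97M-V/def2-TZVP//B3LYP-D3(BJ)/def2-SVP in the gas phase: the fluoro member, -27.4 kcal/mol; the acetoxy member, -25.0 kcal/mol; the chloro member, -21.9 kcal/mol, and the methoxy member, -21.1 kcal/mol, about the same; the cyano member, -19.4 kcal/mol, and the ethyl member, -18.7 kcal/mol, about the same; the 4-methoxyphenyl member, -17.1 kcal/mol, and the phenyl member, -16.7 kcal/mol, about the same; the 4-nitrophenyl member, -15.5 kcal/mol, and the formyl member, -14.6 kcal/mol, about the same. Does the reaction energy go along with the barrier here? Among the ten members, in twenty-two of the thirty-two pairs that differ in both, the lower barrier in electronic energy above the reactant at its lowest located minimum at ωB97M-V/def2-TZVP//B3LYP-D3(BJ)/def2-SVP in the gas phase goes with the higher reaction energy between the separate, relaxed molecules of the two sides, in the other ten with the lower: the two do not go one way together; in three further pairs the barrier differs though the reaction energy does not. Next comes the breaking bond O3-C4.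

How far has that bond gone at the saddle point? The charges are IAO charges and the bond orders are of Wiberg's kind, in the IAO basis, at B3LYP-D3(BJ)/def2-SVP. Take the formyl and 4-nitrophenyl members: O3-C4 stands at 62% of its change in bond order at the transition state of the formyl member, and O3-C4 stands at 61% of its change in bond order at the transition state of the 4-nitrophenyl member. Now take the fluoro and methoxy members: O3-C4 stands at 52% of its change in bond order at the transition state of the fluoro member, and O3-C4 stands at 52% of its change in bond order at the transition state of the methoxy member. As for the place on the path, the transition state of the formyl member is late, and the transition state of the 4-nitrophenyl member is late.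

The last quantity sits on the atom that loses the oxygen. For the two halogen groups the optimised structures have a charge of 0.23 e on C4 at the transition state of the fluoro member and a charge of 0.26 e on C4 at the transition state of the chloro member. The groups joined through oxygen come with a charge of 0.23 e on C4 at the transition state of the methoxy member and a charge of 0.26 e on C4 at the transition state of the acetoxy member. The groups joined through carbon come with a charge of 0.26 e on C4 at the transition state of the ethyl member, a charge of 0.30 e on C4 at the transition state of the cyano member and a charge of 0.32 e on C4 at the transition state of the formyl member. The groups with a benzene ring come with a charge of 0.27 e on C4 at the transition state of the phenyl member, a charge of 0.26 e on C4 at the transition state of the 4-methoxyphenyl member and a charge of 0.28 e on C4 at the transition state of the 4-nitrophenyl member. Does the charge on C4 at the transition state go along with the barrier? Among the ten members, in every pair that differs in both, the lower barrier in electronic energy above the reactant at its lowest located minimum at ωB97M-V/def2-TZVP//B3LYP-D3(BJ)/def2-SVP in the gas phase goes with the more positive charge on C4 at the transition state; in ten further pairs the barrier differs though that charge does not.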